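Start with what the drawings show. In `C/[CH:9]=[S+:5]/[O-:4]`, C9 carries a methyl group and a hydrogen and is double-bonded to S5, and S5 carries O4, with a formal positive charge on sulfur and a formal negative charge on oxygen. In `CC(=O)[C:6]#[CH:8]`, C6 carries the acetyl group, C8 carries a hydrogen, and a triple bond joins the two. The product `CC(=O)[C:6]1=[CH:8][C@@H:9](C)[S:5][O:4]1` is a five-membered ring of C6, C8, C9, S5 and O4, with the acetyl group on C6 and the methyl group on C9. Two bonds must form: C9-C8 and O4-C6. C9-S5 drops to a single bond. C8-C6 is drawn triple in the open chain and double in the ring.

What has to be known before any number can be trusted? First, where the structures come from. At the saddle point the reacting atoms form a ring of five atoms, and that saddle point and the minima on both sides were optimised at B3LYP-D3(BJ)/def2-SVP. Every other level here is a single point on those structures. Two questions stay open. What does each level give for the barrier and the reaction energy? And how far does each barrier lie from the one at the level of the geometry?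

An energy means nothing until its convention is plain: unless something else is named, an energy here is an electronic energy at B3LYP-D3(BJ)/def2-SVP in the gas phase, and a barrier is counted from the separated molecules. For the saddle point, the calculation finds a barrier in electronic energy above the separated molecules at B3LYP-D3(BJ)/def2-SVP in the gas phase that comes to 6.3 kcal/mol. For the whole reaction, next comes a reaction energy of -69.3 kcal/mol in electronic energy between the separate, relaxed molecules of the two sides at B3LYP-D3(BJ)/def2-SVP in the gas phase.

What does another level make of the same saddle point? Take M06-2X/6-31G(d). That single point returns a barrier in electronic energy above the separated molecules at M06-2X/6-31G(d)//B3LYP-D3(BJ)/def2-SVP in the gas phase that comes to 10.2 kcal/mol. For the whole reaction it yields a reaction energy of -73.0 kcal/mol in electronic energy between the separate, relaxed molecules of the two sides at M06-2X/6-31G(d)//B3LYP-D3(BJ)/def2-SVP in the gas phase. How far is that barrier from the first one? In electronic energy in the gas phase, the change from B3LYP-D3(BJ)/def2-SVP to M06-2X/6-31G(d)//B3LYP-D3(BJ)/def2-SVP raises the barrier, counted from the separated molecules, by 3.9 kcal/mol.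

The last two levels share a basis set and differ in the functional. Does the barrier stay where it was? Take PBE0-D3(BJ)/def2-TZVP, which brings a barrier in electronic energy above the separated molecules at PBE0-D3(BJ)/def2-TZVP//B3LYP-D3(BJ)/def2-SVP in the gas phase that comes to 12.2 kcal/mol. The reaction side of the ledger shows a reaction energy of -58.3 kcal/mol in electronic energy between the separate, relaxed molecules of the two sides at PBE0-D3(BJ)/def2-TZVP//B3LYP-D3(BJ)/def2-SVP in the gas phase. Against the level of the geometry, the account reads plainly: in electronic energy in the gas phase, the change from B3LYP-D3(BJ)/def2-SVP to PBE0-D3(BJ)/def2-TZVP//B3LYP-D3(BJ)/def2-SVP raises the barrier, counted from the separated molecules, by 5.9 kcal/mol.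

One level remains, and the same three questions go to it. Single points at ωB97X-D/def2-TZVP bring a barrier in electronic energy above the separated molecules at ωB97X-D/def2-TZVP//B3LYP-D3(BJ)/def2-SVP in the gas phase that comes to 18.9 kcal/mol. For the whole reaction there stands a reaction energy of -53.8 kcal/mol in electronic energy between the separate, relaxed molecules of the two sides at ωB97X-D/def2-TZVP//B3LYP-D3(BJ)/def2-SVP in the gas phase. And the distance from the first barrier? In electronic energy in the gas phase, the change from B3LYP-D3(BJ)/def2-SVP to ωB97X-D/def2-TZVP//B3LYP-D3(BJ)/def2-SVP raises the barrier, counted from the separated molecules, by 12.7 kcal/mol.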